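Begin with the groups on the ring, and read them off the reaction as drawn: `C[C:7]1=[C:4](c2cccc([N+](=O)[O-])c2)[CH2:9][CH:2]=[CH:11][CH2:6]1>>C[c:7]1[c:4](-c2cccc([N+](=O)[O-])c2)[cH:9][cH:2][cH:11][cH:6]1.[H][H]`. The step drawn here, read from left to right, is a loss of dihydrogen from a cyclohexa-1,4-diene to an arene. What sits at and beside the reacting atoms? You have two ring methylene carbons, C9 and C6, facing each other across a six-membered ring. C9 carries H9 and one further hydrogen, and its neighbour C4 bears a phenyl ring with a nitro group meta to the bond between the two rings. C6 carries H6 and one further hydrogen, and its neighbour C7 bears a methyl group. The reactant has two ring double bonds: C4-C7 and C11-C2. C2 and C11 carry one hydrogen each.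

What stands on the right-hand side? You find two molecules. One is the arene, a benzene ring with the methyl group on C7 and the nitro-bearing phenyl ring on C4, which puts the methyl group ortho to the bond between the two rings. The other is dihydrogen, built from H9 and H6. Which bonds are gone? H9-C9 breaks, and C6-H6 breaks. Which bond is new? H9-H6 forms. And the ring of the reactant? C9-C4, C9-C2, C7-C6 and C6-C11, single bonds on the left, gain double-bond character. C4-C7 and C11-C2, double on the left, are ring bonds of the arene, drawn alike with the others. C9 and C6 each end with one hydrogen, as ring carbons of the arene.

Each reaction energy is taken between the separate, relaxed molecules of the two sides; the comparison is of electronic energies in the gas phase; one set of geometries, optimised at B3LYP-D3(BJ)/def2-SVP, serves both levels. This step's reaction energy reads -1.1 kcal/mol at B3LYP-D3(BJ)/def2-SVP and 1.7 kcal/mol at ωB97M-V/def2-TZVP: a shift of +2.8 kcal/mol; the reaction energy's sign turns between the two levels. For this class (117 counted steps), the shift has its median at +2.7 kcal/mol; +2.3 kcal/mol to +3.5 kcal/mol holds eight of ten; among those counted, this step lies inside that span. Given a further step of the class, the reaction energy at ωB97M-V/def2-TZVP is estimated as the one at B3LYP-D3(BJ)/def2-SVP plus 2.7 kcal/mol; the margin is 0.8 kcal/mol, as far as that span reaches from the median; such a margin covers the move from one level to the other and says nothing of the error left at the second. On this step: -1.1 kcal/mol plus 2.7 kcal/mol gives 1.6 kcal/mol; the value computed at ωB97M-V/def2-TZVP is 1.7 kcal/mol; 0.1 kcal/mol apart, inside the margin.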